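`O=CC1(C=O)CC[C:3](=[O+:4][O-:2])CC1`

A: C3-O2 has to form; that is the one bond drawn as new, and none is drawn as breaking. C3-O4 drops to a single bond. The step as drawn is `O=CC1(C=O)CC[C:3](=[O+:4][O-:2])CC1>>O=CC1(C=O)CC[C:3]2(CC1)[O:4][O:2]2`.

B: What stands on each side of the arrow?

A: The left side has a six-membered carbon ring, and one ring carbon carries two formyl groups. C3 lies opposite that carbon in the ring. On the left, C3 holds O4 by a double bond, O4 bears the formal plus charge, and O2, joined to O4, bears the formal minus charge. The right side has a three-membered ring in addition to the six-membered ring. There O2 and O4 are each bonded to C3 and to each other. The formyl groups are drawn alike on both sides.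

B: Which atom takes the new bond from O2?

A: C3, the carbon that holds O4, so a ring closes.

B: What class of step is this?

A: The step drawn here, read from left to right, is a closure of a carbonyl oxide to a dioxirane.

B: Give me the terms for the numbers.

A: Unless the sentence names something else, read every energy as electronic energy at B3LYP-D3(BJ)/def2-SVP in the gas phase and every barrier as measured from the minimum at the reactant end of the path. Charges are IAO charges and bond orders are Wiberg bond orders in the IAO basis.

B: Where does the transition state lie?

A: The transition state lies at 0% of the stretch of the path in which the bonds change.

B: What separates C3 from O2 near the start of that stretch, and how high is the energy there?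

A: 2% of the way along the stretch of the path in which the bonds change, the electronic energy at B3LYP-D3(BJ)/def2-SVP in the gas phase lies 22.8 kcal/mol above the minimum at the reactant end of the path; C3-O2 measures 2.03 Å (bond order 0.34).

B: How high is the barrier?

A: The calculation gives a barrier that comes to 22.8 kcal/mol in electronic energy above the minimum at the reactant end of the path at B3LYP-D3(BJ)/def2-SVP in the gas phase. Beside it stands a barrier that comes to 20.3 kcal/mol in electronic energy above the minimum at the reactant end of the path at ωB97M-V/def2-TZVP//B3LYP-D3(BJ)/def2-SVP in the gas phase.

B: How far has the bond change come at the transition state?

A: Judged by how far the bond change has come at the transition state, 5% (under 40% early, over 60% late), the transition state is early; the per cent of the stretch says where it lies on the way, which is another measure. Along the path the bonds change in one stage.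

B: Where does C3-O2 reach the midpoint of its change?

A: C3-O2 reaches half of its change at 40% of the stretch of the path in which the bonds change.

B: And what do C3 and O2 show toward the close of the stretch?

A: 93% of the way along the stretch of the path in which the bonds change, the electronic energy at B3LYP-D3(BJ)/def2-SVP in the gas phase lies 7.0 kcal/mol below the minimum at the reactant end of the path; C3-O2 measures 1.49 Å (bond order 0.87). At 93% of that stretch the path is not yet at its end: the energy there lies 11.5 kcal/mol above the minimum at the product end of the path. The calculation finds a reaction energy of -18.5 kcal/mol in electronic energy between the minima at the two ends of the path at B3LYP-D3(BJ)/def2-SVP in the gas phase.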